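`CS/[CH:1]=[CH:8]/[CH:5]=[CH2:6].C[C:4](C=O)=[CH2:2]`

We start with what sits on the reacting atoms. A methylthio group stands on C1, at one end of a chain of four carbons, and the other end of that chain, C6, is a methylene end. In the second molecule, C4 carries a methyl group and a formyl group, and its double-bond partner C2 is again a methylene end. Written out in full, the step is `CS/[CH:1]=[CH:8]/[CH:5]=[CH2:6].C[C:4](C=O)=[CH2:2]>>CS[C@@H:1]1[CH:8]=[CH:5][CH2:6][CH2:2][C@:4]1(C)C=O`.

The step drawn here, read from left to right, is a Diels-Alder reaction.

The two new bonds are C6-C2 and C1-C4. C8-C1, C6-C5 and C2-C4 each drop to a single bond, and C5-C8 rises to a double bond. The drawn product has a ring of six carbons in which C1, with its methylthio group, is bonded directly to C4, with its methyl and formyl groups. At the saddle point the reacting atoms form a ring of six atoms, and the shape is endo, with the formyl group as the reference group.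

We have this saddle point and the minima on both sides as optimised at B3LYP-D3(BJ)/def2-SVP, and each other level on our board is a single point on those structures. What stands open? How high is the saddle point above the two separated molecules? What does a change of level do to that figure, and in which direction? Where does the product side lie at each level?

What follows is electronic energy at B3LYP-D3(BJ)/def2-SVP in the gas phase, with each barrier counted from the separated molecules, wherever nothing else is named.

We take the shifts ahead of the barriers themselves, one level at a time. For the next level on our board, with B3LYP-D3(BJ)/def2-SVP as the reference, PBE0-D3(BJ)/def2-SVP//B3LYP-D3(BJ)/def2-SVP gives a barrier, counted from the separated molecules, that is 1.5 kcal/mol lower, in electronic energy in the gas phase. For the remaining level, with B3LYP-D3(BJ)/def2-SVP as the reference, ωB97X-D/def2-SVP//B3LYP-D3(BJ)/def2-SVP gives a barrier, counted from the separated molecules, that is 4.5 kcal/mol higher, in electronic energy in the gas phase.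

Now we write up the barriers themselves, and one set of structures, the saddle point and the minima on both sides as optimised at B3LYP-D3(BJ)/def2-SVP, gives a barrier in electronic energy above the separated molecules in the gas phase of 6.9 kcal/mol at B3LYP-D3(BJ)/def2-SVP, 5.4 kcal/mol at PBE0-D3(BJ)/def2-SVP and 11.4 kcal/mol at ωB97X-D/def2-SVP.

The product side is our last question. The step comes with a reaction energy that comes to -39.7 kcal/mol between the separate, relaxed molecules of the two sides, in electronic energy at B3LYP-D3(BJ)/def2-SVP in the gas phase. Next on the board stands a reaction energy that comes to -49.5 kcal/mol between the separate, relaxed molecules of the two sides, in electronic energy at PBE0-D3(BJ)/def2-SVP//B3LYP-D3(BJ)/def2-SVP in the gas phase. The third entry is a reaction energy that comes to -47.4 kcal/mol between the separate, relaxed molecules of the two sides, in electronic energy at ωB97X-D/def2-SVP//B3LYP-D3(BJ)/def2-SVP in the gas phase. Outside that comparison, ωB97M-V/def2-TZVP, which benchmarks usually find more accurate, gives this step a barrier of 15.4 kcal/mol and a reaction energy of -41.1 kcal/mol on the same geometries.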